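We begin at the reactant end of the path, with both molecules as the drawing has them and every bond in its drawn place. On the board stands `COc1cccc(/[CH:2]=[N+:5](/C)[O-:3])c1.FC(F)[C:1]#[CH:4]>>COc1cccc([C@H:2]2[N:5](C)[O:3][C:1](C(F)F)=[CH:4]2)c1`. As drawn, from left to right, this step is a 1,3-dipolar cycloaddition of a nitrone to an alkyne.

Let us take the left-hand molecule. A benzene ring carries a methoxy group and, meta to it, the carbon C2, which bears one hydrogen. C2 is drawn double to N5. N5 carries a methyl group and O3, with a formal plus charge on N5 and a formal minus charge on O3. C2, N5 and O3 stand in a chain, and O3 is its open end. In the right-hand molecule, C1 and C4 are joined by a triple bond; C1 carries the difluoromethyl group and C4 a hydrogen.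

Now we look across the arrow. The right side holds a ring of five atoms, running C2, N5, O3, C1, C4. Two bonds form: C2-C4 and O3-C1. C2-N5 drops to a single bond, and C4-C1 is drawn double there. The formal charges are gone from the drawing, C1 keeps the difluoromethyl group, and C2 now carries four different groups.

Two things are open on the way across: where the transition state lies, and how high it stands. We fix our terms for the walk: what follows is electronic energy at B3LYP-D3(BJ)/def2-SVP in the gas phase, with each barrier counted from the complex of the two partners, wherever nothing else is named. By bond order is meant the Wiberg bond order in the IAO basis, by charge the IAO charge.

Where does the transition state lie? 44% of the stretch of the path in which the bonds change lies before the transition state. How far have the two forming bonds come at that point? The two forming bonds have made 34% of their change in bond order at the transition state, on average: by that measure (under 40% early, over 60% late) it is early; where it lies on the way, in per cent of the stretch, is another measure. We stay there and look at C2-C4 and O3-C1: once 44% of the stretch of the path in which the bonds change lies behind, the electronic energy at B3LYP-D3(BJ)/def2-SVP in the gas phase has come to 16.6 kcal/mol above the complex of the two partners; C2-C4 measures 2.19 Å (bond order 0.35), O3-C1 measures 2.04 Å (0.34).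

How high is the barrier? The calculation gives a barrier that comes to 16.6 kcal/mol above the complex of the two partners, in electronic energy at B3LYP-D3(BJ)/def2-SVP in the gas phase. Beside it stands a barrier that comes to 18.3 kcal/mol above the complex of the two partners, in electronic energy at ωB97M-V/def2-TZVP//B3LYP-D3(BJ)/def2-SVP in the gas phase. The path has a single stage.

Then we read C2-C4 and O3-C1 again: once 99% of the stretch of the path in which the bonds change lies behind, the electronic energy at B3LYP-D3(BJ)/def2-SVP in the gas phase has come to 24.7 kcal/mol below the complex of the two partners; C2-C4 measures 1.58 Å (bond order 0.95), O3-C1 measures 1.43 Å (0.98). The path goes on beyond the point at 99% of that stretch: the energy there is still 11.3 kcal/mol above the minimum at the product end of the path. The step has a reaction energy that comes to -36.0 kcal/mol between the minima at the two ends of the path, in electronic energy at B3LYP-D3(BJ)/def2-SVP in the gas phase.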